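`CC(C)/[CH:3]=[S+:7]/[O-:4].O=C[CH:5]=[CH2:1]>>CC(C)[C@H:3]1[S:7][O:4][CH2:1][C@@H:5]1C=O`

`CC(C)/[CH:3]=[S+:7]/[O-:4].C[CH:5]=[CH2:1]>>CC(C)[C@H:3]1[S:7][O:4][CH2:1][C@@H:5]1C`

Read from left to right, both reactions drawn here are of one class: each is a 1,3-dipolar cycloaddition of a sulfine (a thiocarbonyl oxide) to an alkene.

The one change between the two drawings sits on C5 of the alkene: the formyl member has a formyl group there, and the methyl member has a methyl group. C5 is one of the reacting atoms, and it gains a new bond in the reaction. The sulfine is the same molecule in both reactions. Its carbon, C3, bears one hydrogen and an isopropyl group and is double-bonded to the sulfur S7, which also carries the oxygen O4. S7 is drawn with a plus charge and O4 with a minus charge. The alkene partner is acrolein in the formyl member and propene in the methyl member. In each, C1 is the methylene end of the double bond and C5 is its inner carbon. Two bonds form, C3-C5 and O4-C1, and no bond breaks as drawn. C3-S7 drops to a single bond, and C5-C1 drops to a single bond. Each product is a neutral ring of five atoms, running C3, S7, O4, C1, C5 and back to C3. The isopropyl group stays on C3, and C5 keeps its formyl or methyl group.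

Each structure is the one optimised in the gas phase, and the solvent model is laid on it by a single point; all barriers here are electronic energies from one level, B3LYP-D3(BJ)/def2-SVP; no lower barrier is named where the two lie within 1.0 kcal/mol; for either member a barrier is the height above the separated molecules.

In the gas phase the barrier is 4.2 kcal/mol for the formyl member and 11.6 kcal/mol for the methyl member; between the two lies a gap of 7.4 kcal/mol, the formyl member being the lower.

The barriers in a conductor-like polarizable continuum model of acetonitrile are 7.2 kcal/mol for the formyl member and 13.4 kcal/mol for the methyl member: the formyl member has the lower one, by 6.2 kcal/mol.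

Set against the gas phase, the conductor-like model of acetonitrile moves the formyl member's barrier by +3.0 kcal/mol and the methyl member's by +1.8 kcal/mol; the gap between the two, counted as the methyl member's barrier less the formyl member's, changes from +7.4 kcal/mol to +6.2 kcal/mol, by 1.2 kcal/mol.

For the 436 pairs counted in this class, which 356 reactions make up, the sizes of the moves have these medians: 2.2 kcal/mol for a barrier, 0.7 kcal/mol for a gap; for eight of ten gaps the move is 1.1 kcal/mol or less; counted over the 297 pairs whose gap is called in the gas phase: the same order in the conductor-like model of acetonitrile in 252, the other order in none, too close to call in 45; this pair is one of those counted.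

Should a further pair of this class come up, the gap in the gas phase carries over to the conductor-like model of acetonitrile as it is, within 1.1 kcal/mol in eight cases of ten; against a gap's 0.7 kcal/mol, a barrier's own median move is 2.2 kcal/mol: twice as much or more; these numbers leave aside how near the continuum model comes to the truth.

For this pair the gap's move is 1.2 kcal/mol: beyond the 1.1 kcal/mol of eight in ten; the formyl member has the lower barrier in the gas phase and in the conductor-like model of acetonitrile alike: the order holds.

How often such an estimate holds was counted on some computed cases of the class; for further cases it may hold less often.

A basis as small as def2-SVP describes oxidised sulfur poorly. On the same geometries the more reliable ωB97M-V/def2-TZVP gives gas-phase barriers of 16.1 kcal/mol for the formyl member and 22.5 kcal/mol for the methyl member.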